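Look at what sits on the reacting atoms of `[N-:9]=[N+:6]=[O:2].c1cncc(C[C:8]#[CH:3])c1>>c1cncc(C[c:8]2[o:2][n:6][n:9][cH:3]2)c1`. C3 is the terminal alkyne carbon and carries its hydrogen. C8, the internal alkyne carbon, carries a methylene that leads to a pyridine ring. On nitrous oxide, O2 and N9 are the two ends of the chain, with N6 in the middle.

As drawn, from left to right, this step is a 1,3-dipolar cycloaddition of nitrous oxide to an alkyne.

Which bonds must form? O2-C8 and N9-C3 form, and a ring of five atoms closes.

How high should the barrier be? The forecaster reasoned that nitrous oxide is a reluctant dipole that must bend on the way to the transition state. The forecaster judged the orbital match with a simple alkyne to be poor in both directions. It thought the methylene would insulate the pyridine ring from the triple bond.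

And what should the step release? The forecaster argued that two new sigma bonds are paid for by one alkyne pi bond and the pi bonding of nitrous oxide. It expected a weak nitrogen-oxygen linkage in the product ring to trim the drive.

So what do you count, and from where? The setting, unless another is named: electronic energy, ωB97M-V/def2-TZVP//B3LYP-D3(BJ)/def2-SVP, the gas phase, with a barrier measured from the separated molecules.

For the bare saddle point, the calculation has a 28.3 kcal/mol barrier in electronic energy above the separated molecules at ωB97M-V/def2-TZVP//B3LYP-D3(BJ)/def2-SVP in the gas phase. As for the climb itself, the blind forecast of 31.0 kcal/mol for the barrier in electronic energy above the separated molecules at ωB97M-V/def2-TZVP//B3LYP-D3(BJ)/def2-SVP in the gas phase turned out 2.7 kcal/mol too high.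

Now walk through the kinds of energy. Zero-point energy brings you to a 28.9 kcal/mol barrier in electronic energy with zero-point energy above the separated molecules at ωB97M-V/def2-TZVP//B3LYP-D3(BJ)/def2-SVP in the gas phase. Enthalpy gives a 28.3 kcal/mol barrier in enthalpy above the separated molecules at ωB97M-V/def2-TZVP//B3LYP-D3(BJ)/def2-SVP in the gas phase. Free energy is the next stop, with a 38.9 kcal/mol barrier in free energy (harmonic, 1 atm) above the separated molecules at ωB97M-V/def2-TZVP//B3LYP-D3(BJ)/def2-SVP in the gas phase.

The treatment of low modes after Grimme gives each vibration an entropy between that of a harmonic oscillator and that of a free rotor, the closer to the rotor the softer the vibration, while zero-point energy and enthalpy stay harmonic. That treatment delivers a 39.7 kcal/mol barrier in free energy (low modes after Grimme, 1 atm) above the separated molecules at ωB97M-V/def2-TZVP//B3LYP-D3(BJ)/def2-SVP in the gas phase.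

Then comes the standard state. The harmonic count shows a 37.0 kcal/mol barrier in free energy (harmonic, 1 M) above the separated molecules at ωB97M-V/def2-TZVP//B3LYP-D3(BJ)/def2-SVP in the gas phase. The Grimme count shows a 37.8 kcal/mol barrier in free energy (low modes after Grimme, 1 M) above the separated molecules at ωB97M-V/def2-TZVP//B3LYP-D3(BJ)/def2-SVP in the gas phase.

Must you start from the separated molecules? Take the complex of the two partners as your zero, and the climb comes out as a 31.0 kcal/mol barrier in electronic energy above the complex of the two partners at ωB97M-V/def2-TZVP//B3LYP-D3(BJ)/def2-SVP in the gas phase. From that same complex, the free-energy count gives a 34.3 kcal/mol barrier in free energy (harmonic, 1 M) above the complex of the two partners at ωB97M-V/def2-TZVP//B3LYP-D3(BJ)/def2-SVP in the gas phase.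

How far apart do the two zeros lie? Counted from the complex of the two partners the barrier in electronic energy at B3LYP-D3(BJ)/def2-SVP in the gas phase is 3.8 kcal/mol higher than counted from the separated molecules. Keep basis-set superposition in mind: with a double-zeta basis, partners that sit close use each other's basis functions, so the complex and the saddle point both come out a few kcal/mol too low relative to the separated molecules.

Where does the step lead? The step reaches a -46.8 kcal/mol reaction energy in electronic energy between the separate, relaxed molecules of the two sides at ωB97M-V/def2-TZVP//B3LYP-D3(BJ)/def2-SVP in the gas phase. The blind forecast of -28.0 kcal/mol for the reaction energy in electronic energy between the separate, relaxed molecules of the two sides at ωB97M-V/def2-TZVP//B3LYP-D3(BJ)/def2-SVP in the gas phase turned out 18.8 kcal/mol too high. The path ends with a -44.1 kcal/mol reaction energy in electronic energy between the minima at the two ends of the path at ωB97M-V/def2-TZVP//B3LYP-D3(BJ)/def2-SVP in the gas phase. The path also shows a -42.3 kcal/mol reaction energy in electronic energy between the minima at the two ends of the path at B3LYP-D3(BJ)/def2-SVP in the gas phase.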